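`N#C[C:3]#[N+:2][O-:9].CN(c1ccc(C(F)(F)F)cc1)[C:4]#[N:8]`

The bonds change in a ring of five reacting atoms, C3, N2, O9, C4 and N8, in the reaction `N#C[C:3]#[N+:2][O-:9].CN(c1ccc(C(F)(F)F)cc1)[C:4]#[N:8]>>CN(c1ccc(C(F)(F)F)cc1)[c:4]1[o:9][n:2][c:3](C#N)[n:8]1`. The step drawn here, read from left to right, is a 1,3-dipolar cycloaddition of a nitrile oxide to a cyano group. Two bonds form, C3-N8 and O9-C4, and the ring closes with O9 on C4 and N8 on C3. The triple bonds C3-N2 and N8-C4 of the two reactants both become bonds of the new ring. In `N#C[C:3]#[N+:2][O-:9]`, N2 carries a formal positive charge and O9 a formal negative one, while the product `CN(c1ccc(C(F)(F)F)cc1)[c:4]1[n:8][c:3](C#N)[n:2][o:9]1` is drawn with neither. The cyano group on C3 stays in place, and C4 keeps its amino nitrogen, which bears the methyl group and the ring with the trifluoromethyl group.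

How high does the saddle point between these structures lie? What number does it carry in each kind of energy? How much energy separates the two ends of the path?

Unless something else is named, barriers are counted from the separated molecules and given in electronic energy, in the gas phase, at ωB97M-V/def2-TZVP//B3LYP-D3(BJ)/def2-SVP. On that convention, the saddle point carries a barrier of 14.2 kcal/mol above the separated molecules, in electronic energy at ωB97M-V/def2-TZVP//B3LYP-D3(BJ)/def2-SVP in the gas phase. Zero-point energy is the next term to enter, and the calculation then arrives at a barrier of 14.2 kcal/mol above the separated molecules, in electronic energy with zero-point energy at ωB97M-V/def2-TZVP//B3LYP-D3(BJ)/def2-SVP in the gas phase. The barrier, counted from the separated molecules, moves by 0.0 kcal/mol when electronic energy with zero-point energy takes the place of electronic energy at B3LYP-D3(BJ)/def2-SVP in the gas phase: the two values count as about the same. Enthalpy comes next, with a barrier of 13.8 kcal/mol above the separated molecules, in enthalpy at ωB97M-V/def2-TZVP//B3LYP-D3(BJ)/def2-SVP in the gas phase. The barrier, counted from the separated molecules, moves by 0.4 kcal/mol when enthalpy takes the place of electronic energy at B3LYP-D3(BJ)/def2-SVP in the gas phase: the two values count as about the same.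

The move to free energy brings a clear change of scale. Its harmonic form yields a barrier of 24.9 kcal/mol above the separated molecules, in free energy (harmonic, 1 atm) at ωB97M-V/def2-TZVP//B3LYP-D3(BJ)/def2-SVP in the gas phase. The barrier, counted from the separated molecules, rises by 10.7 kcal/mol when free energy (harmonic, 1 atm) takes the place of electronic energy at B3LYP-D3(BJ)/def2-SVP in the gas phase. A separate treatment of the low modes leads to a barrier of 26.1 kcal/mol above the separated molecules, in free energy (low modes after Grimme, 1 atm) at ωB97M-V/def2-TZVP//B3LYP-D3(BJ)/def2-SVP in the gas phase.

The standard state of a free energy for dissolved species is the reference condition of unit concentration of each species, in place of unit pressure. With this reference, the harmonic form comes to a barrier of 23.0 kcal/mol above the separated molecules, in free energy (harmonic, 1 M) at ωB97M-V/def2-TZVP//B3LYP-D3(BJ)/def2-SVP in the gas phase. The treatment of the low modes then comes to a barrier of 24.2 kcal/mol above the separated molecules, in free energy (low modes after Grimme, 1 M) at ωB97M-V/def2-TZVP//B3LYP-D3(BJ)/def2-SVP in the gas phase. The barrier, counted from the separated molecules, rises by 10.0 kcal/mol when free energy (low modes after Grimme, 1 M) takes the place of electronic energy at B3LYP-D3(BJ)/def2-SVP in the gas phase.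

The path ends in the closed ring. The step has a reaction energy of -59.5 kcal/mol between the minima at the two ends of the path, in electronic energy at ωB97M-V/def2-TZVP//B3LYP-D3(BJ)/def2-SVP in the gas phase. The path shows a reaction energy of -50.0 kcal/mol between the minima at the two ends of the path, in electronic energy at B3LYP-D3(BJ)/def2-SVP in the gas phase.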